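Start with the two molecules as drawn. In `O=[N:7][CH3:4]` the nitrogen N7 carries a methyl group, C4, on one side and a doubly bonded oxygen on the other. In `C=[C:9]=[O:8]` the central carbon C9 sits between a methylene end and the oxygen O8, with a double bond to each. The product `C=[C:9]([O:8][N:7]=O)[CH3:4]` has the methyl carbon on C9 and the nitrogen on O8.

Reading from left to right, the methyl group leaves nitrogen: C4-N7 breaks. The carbon-carbon link C4-C9 forms, and O8-N7 forms as well. The bond C9-O8 drops to a single bond. The methylene end of the ketene and the oxygen on nitrogen keep their double bonds as drawn. At the saddle point the reacting atoms C4, N7, O8 and C9 make up a ring of four atoms.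

The geometries of the saddle point and of the minima on either side were optimised at B3LYP-D3(BJ)/def2-SVP in the gas phase; every other level is a single point on those geometries. How high is the barrier for moving a methyl group across such a ring, and how far does the number depend on the level that is named with it?

A word on the bookkeeping comes before any energy: barriers are counted from the separated molecules; unless something else is named they are given in electronic energy, in the gas phase, at B3LYP-D3(BJ)/def2-SVP. For the climb to the saddle point the calculation finds a 49.4 kcal/mol barrier in electronic energy above the separated molecules at B3LYP-D3(BJ)/def2-SVP in the gas phase.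

What is the part of the dispersion term in that number? Here, at B3LYP-D3(BJ)/def2-SVP, in electronic energy, the D3(BJ) dispersion term lowers the barrier, counted from the separated molecules, by 4.0 kcal/mol. With that term left out, the result is a 53.4 kcal/mol barrier in electronic energy above the separated molecules at B3LYP/def2-SVP//B3LYP-D3(BJ)/def2-SVP in the gas phase.

Next come the two levels with the triple-zeta basis set. One of them yields a 60.1 kcal/mol barrier in electronic energy above the separated molecules at M06-2X/def2-TZVP//B3LYP-D3(BJ)/def2-SVP in the gas phase. As for the shift, set against B3LYP-D3(BJ)/def2-SVP, M06-2X/def2-TZVP//B3LYP-D3(BJ)/def2-SVP raises the barrier, counted from the separated molecules, by 10.7 kcal/mol, both in electronic energy in the gas phase. The other one puts the same saddle point at a 58.5 kcal/mol barrier in electronic energy above the separated molecules at ωB97M-V/def2-TZVP//B3LYP-D3(BJ)/def2-SVP in the gas phase. For this level, set against B3LYP-D3(BJ)/def2-SVP, ωB97M-V/def2-TZVP//B3LYP-D3(BJ)/def2-SVP raises the barrier, counted from the separated molecules, by 9.1 kcal/mol, both in electronic energy in the gas phase.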